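In `Fc1cccc(/[N:1]=[CH:8]/[CH:6]=[CH:7]\[CH3:5])c1>>Fc1cccc([NH:1]/[CH:8]=[CH:6]\[CH:7]=[CH2:5])c1`, H5-N1 has to be made and H5-C5 has to be broken. The step drawn here, read from left to right, is a [1,5] sigmatropic shift of hydrogen from a methyl group, cis to the imine carbon and facing the lone pair of nitrogen, to the nitrogen of a 1-azadiene, giving a dienamine. The reactant is an imine. N1 carries a phenyl ring with a fluorine meta to the nitrogen, and it is double-bonded to C8. C8 bears one hydrogen and is joined to C6. C6 and C7 share a carbon-carbon double bond and bear one hydrogen each, and C7 also holds the methyl carbon C5, one of whose three hydrogens is H5. Across C8-N1, the phenyl ring and C6 are drawn trans; across C7-C6, C8 and C5 are drawn cis. In the product, C8-N1 drops to a single bond, C6-C8 rises to a double bond, C7-C6 drops to a single bond and C5-C7 rises to a double bond. N1 now bears the former H5, the phenyl ring and C8, and C5 is a terminal methylene carbon. The new C6-C8 double bond is drawn with N1 and C7 cis. Electronic energies in the gas phase, barriers from the reactant at its lowest located minimum; both levels on geometries from B3LYP-D3(BJ)/def2-SVP. From B3LYP/def2-SVP to B3LYP-D3(BJ)/def2-SVP this step's barrier goes from 27.6 kcal/mol to 26.2 kcal/mol: by -1.4 kcal/mol. In its class 193 steps are computed alike, median move -0.7 kcal/mol; eight of ten moves range from -1.4 kcal/mol to -0.4 kcal/mol: this step lies at the lower edge of that span. The rule to carry over to a next step of this class computed alike: barrier at B3LYP/def2-SVP plus the class's median gives the barrier at B3LYP-D3(BJ)/def2-SVP, within 0.7 kcal/mol for eight of ten or more of the steps counted. If nothing is added, this step's barrier at B3LYP/def2-SVP is 1.4 kcal/mol off the one at B3LYP-D3(BJ)/def2-SVP; the median puts the sum at 26.9 kcal/mol, a distance of 0.7 kcal/mol: within the allowance. This step belongs to the 193 steps counted.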